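Question: for the cycloaddition `Cl[C:5]1=[CH:9][CH:1]=[CH:7]C1.COC(=O)[C:8](Br)=[CH2:2]>>COC(=O)[C@@:8]1(Br)[C@H:7]2C[C@:5](Cl)([CH:9]=[CH:1]2)[CH2:2]1`, what barrier and what reaction energy does each level of theory give when the structures are kept as one level optimised them?

Answer. Begin with the drawn structures. The diene `Cl[C:5]1=[CH:9][CH:1]=[CH:7]C1` is a ring of five carbon atoms. C5 carries the chlorine atom and is joined to the ring methylene group; C7, at the other end of the diene unit, carries a hydrogen atom and is joined to the same methylene group. In the alkene `[CH2:2]=[C:8](Br)C(=O)OC`, C8 carries both the bromine atom and the methyl ester group, while C2 is a plain methylene end. Two bonds form: C5-C2 is a new bond, and C7-C8 is a new bond. C9-C1 rises to a double bond. C5-C9 drops to a single bond, C1-C7 drops to a single bond, and C2-C8 drops to a single bond. At the saddle point the reacting atoms form a ring of six atoms, the approach is exo, and the diene is s-cis. The product is `COC(=O)[C@]1(Br)C[C@@]2(Cl)C=C[C@@H]1C2`.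

How high is the saddle point, and where does the product lie? A convention comes before any energy: unless something else is named, an energy here is an electronic energy at B3LYP-D3(BJ)/def2-SVP in the gas phase, and a barrier is counted from the separated molecules. The geometry's own level yields a 6.5 kcal/mol barrier in electronic energy above the separated molecules at B3LYP-D3(BJ)/def2-SVP in the gas phase. For the product side the same calculation has a -30.3 kcal/mol reaction energy in electronic energy between the separate, relaxed molecules of the two sides at B3LYP-D3(BJ)/def2-SVP in the gas phase.

What do the other levels return as single points on these structures? Take the related level without the dispersion term: it has a 17.9 kcal/mol barrier in electronic energy above the separated molecules at B3LYP/6-31G(d)//B3LYP-D3(BJ)/def2-SVP in the gas phase, beside a -20.2 kcal/mol reaction energy in electronic energy between the separate, relaxed molecules of the two sides at B3LYP/6-31G(d)//B3LYP-D3(BJ)/def2-SVP in the gas phase. As for the shift, set against B3LYP-D3(BJ)/def2-SVP, B3LYP/6-31G(d)//B3LYP-D3(BJ)/def2-SVP raises the barrier, counted from the separated molecules, by 11.5 kcal/mol, both in electronic energy in the gas phase.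

Next comes a 4.0 kcal/mol barrier in electronic energy above the separated molecules at PBE0-D3(BJ)/def2-SVP//B3LYP-D3(BJ)/def2-SVP in the gas phase, beside a -39.5 kcal/mol reaction energy in electronic energy between the separate, relaxed molecules of the two sides at PBE0-D3(BJ)/def2-SVP//B3LYP-D3(BJ)/def2-SVP in the gas phase. Set against B3LYP-D3(BJ)/def2-SVP, PBE0-D3(BJ)/def2-SVP//B3LYP-D3(BJ)/def2-SVP lowers the barrier, counted from the separated molecules, by 2.5 kcal/mol, both in electronic energy in the gas phase. Its partner in the other basis set returns a 7.8 kcal/mol barrier in electronic energy above the separated molecules at PBE0-D3(BJ)/def2-TZVP//B3LYP-D3(BJ)/def2-SVP in the gas phase, with a -33.7 kcal/mol reaction energy in electronic energy between the separate, relaxed molecules of the two sides at PBE0-D3(BJ)/def2-TZVP//B3LYP-D3(BJ)/def2-SVP in the gas phase. Set against B3LYP-D3(BJ)/def2-SVP, PBE0-D3(BJ)/def2-TZVP//B3LYP-D3(BJ)/def2-SVP raises the barrier, counted from the separated molecules, by 1.4 kcal/mol, both in electronic energy in the gas phase.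

Then there is an 11.2 kcal/mol barrier in electronic energy above the separated molecules at ωB97X-D/def2-SVP//B3LYP-D3(BJ)/def2-SVP in the gas phase, with a -35.7 kcal/mol reaction energy in electronic energy between the separate, relaxed molecules of the two sides at ωB97X-D/def2-SVP//B3LYP-D3(BJ)/def2-SVP in the gas phase. Set against B3LYP-D3(BJ)/def2-SVP, ωB97X-D/def2-SVP//B3LYP-D3(BJ)/def2-SVP raises the barrier, counted from the separated molecules, by 4.7 kcal/mol, both in electronic energy in the gas phase.

The remaining single point has a 12.8 kcal/mol barrier in electronic energy above the separated molecules at M06-2X/def2-TZVP//B3LYP-D3(BJ)/def2-SVP in the gas phase, beside a -29.0 kcal/mol reaction energy in electronic energy between the separate, relaxed molecules of the two sides at M06-2X/def2-TZVP//B3LYP-D3(BJ)/def2-SVP in the gas phase. Set against B3LYP-D3(BJ)/def2-SVP, M06-2X/def2-TZVP//B3LYP-D3(BJ)/def2-SVP raises the barrier, counted from the separated molecules, by 6.4 kcal/mol, both in electronic energy in the gas phase.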